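Question: for the rearrangement `CCC(=O)[C@H:1]([O:5][CH:2]=[CH2:4])[CH:7]=[CH2:9]>>CCC(=O)/[CH:1]=[CH:7]/[CH2:9][CH2:4][CH:2]=[O:5]`, what does the barrier come to at each of three levels of theory when the geometries are kept as they were optimised?

C4-C9 forms and O5-C1 breaks. The remaining changes are read off the drawn structures. C2-O5 rises to a double bond, and C1-C7 rises to a double bond. C4-C2 drops to a single bond, and C7-C9 drops to a single bond. In the reactant `CCC(=O)[C@H:1]([O:5][CH:2]=[CH2:4])[CH:7]=[CH2:9]`, O5 links the vinyl group made of C2 and C4 to C1. C1 also carries the second vinyl group, made of C7 and C9, and the propanoyl group. The two methylene ends C4 and C9 are the carbons that have to meet. In the product `CCC(=O)/[CH:1]=[CH:7]/[CH2:9][CH2:4][CH:2]=[O:5]`, O5 is the oxygen of an aldehyde group, and the alkene between C1 and C7 stands next to the ketone.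

At the saddle point the reacting atoms C1, O5, C2, C4, C9 and C7 form a ring of six atoms, and its shape is boat, with the ketone carbonyl group s-cis to the forming C1-C7 double bond. The saddle point and the minima on both sides were optimised at B3LYP-D3(BJ)/def2-SVP in the gas phase. Each of the two other levels is a single point on those structures.

How high is the barrier at the geometry's own level? What do the two other levels give for it, and for the reaction energy? By how much does each differ from the geometry's own level?

A convention comes before any energy: energies are given in electronic energy at B3LYP-D3(BJ)/def2-SVP in the gas phase, unless something else is named, and a barrier is counted from the reactant at its lowest located minimum.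

For the barrier, with the saddle point and the minima on both sides kept as optimised at B3LYP-D3(BJ)/def2-SVP, the barrier in electronic energy above the reactant at its lowest located minimum in the gas phase comes to 28.4 kcal/mol at B3LYP-D3(BJ)/def2-SVP, 38.5 kcal/mol at M06-2X/def2-TZVP and 36.1 kcal/mol at ωB97X-D/def2-TZVP.

Now the reaction energies. The geometry's own level yields a -20.3 kcal/mol reaction energy in electronic energy between the separate, relaxed molecules of the two sides at B3LYP-D3(BJ)/def2-SVP in the gas phase. The next level returns a -16.9 kcal/mol reaction energy in electronic energy between the separate, relaxed molecules of the two sides at M06-2X/def2-TZVP//B3LYP-D3(BJ)/def2-SVP in the gas phase. The third has a -20.9 kcal/mol reaction energy in electronic energy between the separate, relaxed molecules of the two sides at ωB97X-D/def2-TZVP//B3LYP-D3(BJ)/def2-SVP in the gas phase.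

The shifts of the barrier come in the same order of levels. Set against B3LYP-D3(BJ)/def2-SVP, M06-2X/def2-TZVP//B3LYP-D3(BJ)/def2-SVP raises the barrier, counted from the reactant at its lowest located minimum, by 10.2 kcal/mol, both in electronic energy in the gas phase. Set against B3LYP-D3(BJ)/def2-SVP, ωB97X-D/def2-TZVP//B3LYP-D3(BJ)/def2-SVP raises the barrier, counted from the reactant at its lowest located minimum, by 7.8 kcal/mol, both in electronic energy in the gas phase.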